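Two bonds have to be made in `[N-:8]=[N+:9]=[O:3].CC(C)(C)O[CH:2]=[C:4](C)C>>CC(C)(C)O[C@@H:2]1[O:3][N:9]=[N:8][C:4]1(C)C`: O3-C2 and N8-C4. On the left we have a chain of three atoms, N8, N9 and O3, with O3 at one end and N8 at the other. Beside it stands an alkene: C2 bears a hydrogen and the tert-butoxy group, and C4 bears two methyl groups. Alongside the two new bonds, C2-C4 drops to a single bond and O3-N9 drops to a single bond. Walking round the product, we pass C2, O3, N9, N8 and C4 and come back to C2, a ring of five atoms. As drawn, from left to right, this step is a 1,3-dipolar cycloaddition of nitrous oxide to an alkene.

We have the saddle point and the minima on both sides optimised at B3LYP-D3(BJ)/def2-SVP in the gas phase. At that saddle point the reacting atoms form a ring of five atoms. Every other level we put on the board today is a single point on those same structures. What do we want to ask of them? How high is the barrier at each level? Which way does the number shift from one level to another, and by how much? A word on our convention: what follows is electronic energy at B3LYP-D3(BJ)/def2-SVP in the gas phase, with each barrier counted from the separated molecules, wherever nothing else is named.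

Let us start with the level that changes the basis set alone: going from B3LYP-D3(BJ)/def2-SVP to B3LYP-D3(BJ)/6-31G(d)//B3LYP-D3(BJ)/def2-SVP, in electronic energy in the gas phase, lowers the barrier, counted from the separated molecules, by 1.6 kcal/mol. Next on the board stands a level with another functional and another basis set: going from B3LYP-D3(BJ)/def2-SVP to M06-2X/def2-TZVP//B3LYP-D3(BJ)/def2-SVP, in electronic energy in the gas phase, raises the barrier, counted from the separated molecules, by 9.4 kcal/mol. The remaining level again brings its own functional and basis set: going from B3LYP-D3(BJ)/def2-SVP to ωB97X-D/6-311+G(d,p)//B3LYP-D3(BJ)/def2-SVP, in electronic energy in the gas phase, raises the barrier, counted from the separated molecules, by 5.2 kcal/mol.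

Now we write down the barriers themselves: level after level on the same structures (the saddle point and the minima on both sides, from B3LYP-D3(BJ)/def2-SVP), the barrier in electronic energy above the separated molecules in the gas phase reads 19.5 kcal/mol at B3LYP-D3(BJ)/def2-SVP, 17.9 kcal/mol at B3LYP-D3(BJ)/6-31G(d), 28.9 kcal/mol at M06-2X/def2-TZVP and 24.7 kcal/mol at ωB97X-D/6-311+G(d,p).

That leaves the two ends of the path, and we ask the same question of them: what separates the two sides at each level? The calculation gives a -12.8 kcal/mol reaction energy in electronic energy between the separate, relaxed molecules of the two sides at B3LYP-D3(BJ)/def2-SVP in the gas phase. Next in our order comes a -16.9 kcal/mol reaction energy in electronic energy between the separate, relaxed molecules of the two sides at B3LYP-D3(BJ)/6-31G(d)//B3LYP-D3(BJ)/def2-SVP in the gas phase. After it stands a -15.8 kcal/mol reaction energy in electronic energy between the separate, relaxed molecules of the two sides at M06-2X/def2-TZVP//B3LYP-D3(BJ)/def2-SVP in the gas phase. Our list closes with a -16.6 kcal/mol reaction energy in electronic energy between the separate, relaxed molecules of the two sides at ωB97X-D/6-311+G(d,p)//B3LYP-D3(BJ)/def2-SVP in the gas phase.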